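I start with the step as drawn: `c1ccc(/[C:1](=[CH:9]\COC[CH:3]=[CH2:7])[CH:6]=[CH2:8])nc1>>c1ccc([C:1]2=[CH:6][CH2:8][CH2:7][C@H:3]3COC[C@@H:9]32)nc1`. The step drawn here, read from left to right, is an intramolecular Diels-Alder reaction.

On first sight of these structures the forecaster thought that both new bonds would form in one step, yet unevenly. I want the atoms straight before I go on. The diene runs C8, C6, C1, C9. The pyridyl ring stands on C1. The alkene is C3-C7, at the end of the ether arm. A methylene, the oxygen and a second methylene link C9 to C3. C8 and C7 are both methylene ends. Two bonds form: C9-C3 and C8-C7. C1-C6 rises to a double bond. C9-C1, C6-C8 and C3-C7 each drop to a single bond. The product carries a five-membered ring holding the oxygen, fused to a six-membered carbon ring. That is what the drawing gives me. I commit to it.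

Now to what the forecaster made of these atoms. The forecaster reasoned that C9-C3 joined two substituted carbons tied by a short link. It thought that the forming five-membered ring would hold that bond open. The forecaster judged that C8-C7 would close more freely between two unsubstituted ends. It also reasoned that the pyridyl group on C1 would polarise the diene and make C8 the more nucleophilic end. C8-C7 should therefore be the shorter distance at the saddle point, and C9-C3 should be noticeably longer.

Then the height of the climb. The forecaster assumed that an alkene with no activating group would give no electronic help. It reasoned that the tether would remove much of the entropy penalty and that it would keep the diene close. From those points the forecaster judged the barrier. The forecaster pictured a central saddle point, with both bonds partly made.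

I turn to the calculation now, one question at a time. I begin with the bond between the two tethered carbons. The optimised saddle point has a C9-C3 distance of 2.19 Å at the transition state. The forecast of 2.42 Å for C9-C3 was 0.23 Å too long.

Next, the bond between the two methylene ends. Here the calculation locates a C8-C7 distance of 2.32 Å. The forecast of 2.15 Å for C8-C7 was 0.17 Å too short.

I set the pair side by side. C8-C7 at the transition state, 2.32 Å, is longer than C9-C3, 2.19 Å. The closed rings then have a C9-C3 distance of 1.53 Å at the product end of the path and a C8-C7 distance of 1.54 Å.

Distances alone leave me short of the look of this structure, so I need bond orders. The bond orders are of Wiberg's kind, in the IAO basis and the charges are IAO charges, at B3LYP-D3(BJ)/def2-SVP. The new bonds stand at a C9-C3 bond order of 0.34 at the transition state and a C8-C7 bond order of 0.34. C9-C3 has made 35% of its change in bond order, and C8-C7 has made 33% of its change in bond order. The two forming bonds have made 34% of their change in bond order on average. The calculation also assigns a synchronicity of 0.97 at the transition state. The blind forecast that the transition state would be central does not hold: the saddle point is early.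

One question remains, and it is the energy. Unless something else is named, an energy here is a free energy (low modes after Grimme, 1 atm) at ωB97M-V/def2-TZVP on geometries from B3LYP-D3(BJ)/def2-SVP in the gas phase and a barrier is counted from the minimum at the reactant end of the path. Across the whole step the calculation arrives at a reaction energy that comes to -34.3 kcal/mol in free energy (low modes after Grimme, 1 atm) between the minima at the two ends of the path at ωB97M-V/def2-TZVP//B3LYP-D3(BJ)/def2-SVP in the gas phase. For the climb itself it arrives at a barrier of 25.9 kcal/mol in free energy (low modes after Grimme, 1 atm) above the minimum at the reactant end of the path at ωB97M-V/def2-TZVP//B3LYP-D3(BJ)/def2-SVP in the gas phase. The blind forecast of 26.0 kcal/mol for the barrier in free energy (low modes after Grimme, 1 atm) above the minimum at the reactant end of the path at ωB97M-V/def2-TZVP//B3LYP-D3(BJ)/def2-SVP in the gas phase was 0.1 kcal/mol too high, which counts as a hit.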